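As drawn, the five-membered ring of `Br[c:3]1[cH:5][cH:6]o[cH:4]1` holds one oxygen, which is joined to both C4 and C6. Bromine stands on C3, next to C4; C5, next to C6, bears only hydrogen. In the partner `O=C/[CH:8]=[CH:2]/Cl` the aldehyde group stands on C8 and chlorine on C2, on opposite sides of the carbon-carbon double bond. The product `O=C[C@@H:8]1[C@H:6]2O[C@H:4]([C:3](Br)=[CH:5]2)[C@H:2]1Cl` is bicyclic, with the oxygen as a bridge between C4 and C6.

Setting the two sides against each other tells which bonds must change. C6-C8 forms and C4-C2 forms, so the aldehyde-bearing carbon is joined to the ring carbon remote from bromine, and the chlorine-bearing carbon to the ring carbon beside it. C6-C5 drops to a single bond, C3-C4 drops to a single bond, and C8-C2 drops to a single bond, while C5-C3 rises to a double bond that keeps the bromine. At the saddle point the reacting atoms form a ring of six atoms; its shape is endo, with the aldehyde partner s-cis.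

How high is the climb to this saddle point, and how does the number depend on the level that is named with it? A convention is needed to begin with: the level is B3LYP-D3(BJ)/def2-SVP in the gas phase and the energies are given in electronic energy, unless something else is named; a barrier is counted from the separated molecules. The saddle point and the minima on both sides were optimised at that level; the other levels are single points on those geometries.

The shifts come before the barriers. With the basis set kept, going from B3LYP-D3(BJ)/def2-SVP to ωB97X-D/def2-SVP//B3LYP-D3(BJ)/def2-SVP, in electronic energy in the gas phase, raises the barrier, counted from the separated molecules, by 3.5 kcal/mol. For the remaining level, going from B3LYP-D3(BJ)/def2-SVP to ωB97M-V/def2-TZVP//B3LYP-D3(BJ)/def2-SVP, in electronic energy in the gas phase, raises the barrier, counted from the separated molecules, by 4.7 kcal/mol.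

Now the barriers themselves, in the same order of levels. The optimisation's own energies give a 13.9 kcal/mol barrier in electronic energy above the separated molecules at B3LYP-D3(BJ)/def2-SVP in the gas phase. The single points that keep the basis set yield a 17.3 kcal/mol barrier in electronic energy above the separated molecules at ωB97X-D/def2-SVP//B3LYP-D3(BJ)/def2-SVP in the gas phase. The remaining single points put the same step at an 18.6 kcal/mol barrier in electronic energy above the separated molecules at ωB97M-V/def2-TZVP//B3LYP-D3(BJ)/def2-SVP in the gas phase.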